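`C[C:1]1=[CH:9][C@@H:6](C)[S:2](=O)(=O)[CH2:5]1`

Start at sulfur. S2 carries two oxygens and is bonded to C5, a methylene group, and to C6, which bears a methyl group and one hydrogen. C5 is joined to C1, which bears a second methyl group and is double-bonded to C9. C9 is bonded to C6. The ring has five members.

Which bonds change across the step? Written out, it reads `C[C:1]1=[CH:9][C@@H:6](C)[S:2](=O)(=O)[CH2:5]1>>C[C:1](/[CH:9]=[CH:6]/C)=[CH2:5].O=[S:2]=O`. C6-S2 breaks and C5-S2 breaks, so sulfur leaves with both its oxygens. C6-C9 rises to a double bond, C1-C5 rises to a double bond, and C9-C1 drops to a single bond. The step drawn here, read from left to right, is a cheletropic loss of sulfur dioxide from a 3-sulfolene to a diene.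

Where do the structures behind the energies come from? The saddle point and the minima on both sides were optimised at B3LYP-D3(BJ)/def2-SVP in gas phase. Every other level is a single point on those structures.

How high is the barrier, and what does each single point make of it? Barriers are counted from the reactant at its lowest located minimum; unless something else is named they are given in electronic energy, in the gas phase, at B3LYP-D3(BJ)/def2-SVP. Reaching the saddle point takes a barrier of 19.8 kcal/mol in electronic energy above the reactant at its lowest located minimum at B3LYP-D3(BJ)/def2-SVP in the gas phase. The first single point comes to a barrier of 19.3 kcal/mol in electronic energy above the reactant at its lowest located minimum at B3LYP/def2-SVP//B3LYP-D3(BJ)/def2-SVP in the gas phase. A change of basis set brings a barrier of 22.2 kcal/mol in electronic energy above the reactant at its lowest located minimum at B3LYP-D3(BJ)/6-31G(d)//B3LYP-D3(BJ)/def2-SVP in the gas phase. A change of functional on that basis set yields a barrier of 30.0 kcal/mol in electronic energy above the reactant at its lowest located minimum at M06-2X/6-31G(d)//B3LYP-D3(BJ)/def2-SVP in the gas phase. A change of both functional and basis set gives a barrier of 31.0 kcal/mol in electronic energy above the reactant at its lowest located minimum at PBE0-D3(BJ)/def2-TZVP//B3LYP-D3(BJ)/def2-SVP in the gas phase. Another functional on that same basis set gives a barrier of 32.5 kcal/mol in electronic energy above the reactant at its lowest located minimum at ωB97X-D/def2-TZVP//B3LYP-D3(BJ)/def2-SVP in the gas phase.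

What separates the two sides of the step, the ring on one and the diene with sulfur dioxide on the other? The calculation has a reaction energy of 9.0 kcal/mol in electronic energy between the separate, relaxed molecules of the two sides at B3LYP-D3(BJ)/def2-SVP in the gas phase. Next come a reaction energy of 1.3 kcal/mol in electronic energy between the separate, relaxed molecules of the two sides at B3LYP/def2-SVP//B3LYP-D3(BJ)/def2-SVP in the gas phase and a reaction energy of 12.6 kcal/mol in electronic energy between the separate, relaxed molecules of the two sides at B3LYP-D3(BJ)/6-31G(d)//B3LYP-D3(BJ)/def2-SVP in the gas phase. Then come a reaction energy of 16.7 kcal/mol in electronic energy between the separate, relaxed molecules of the two sides at M06-2X/6-31G(d)//B3LYP-D3(BJ)/def2-SVP in the gas phase and a reaction energy of 25.0 kcal/mol in electronic energy between the separate, relaxed molecules of the two sides at PBE0-D3(BJ)/def2-TZVP//B3LYP-D3(BJ)/def2-SVP in the gas phase. The remaining single point has a reaction energy of 17.3 kcal/mol in electronic energy between the separate, relaxed molecules of the two sides at ωB97X-D/def2-TZVP//B3LYP-D3(BJ)/def2-SVP in the gas phase.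

How large is each shift in the barrier against the level of the geometry? Begin with the dispersion term: at B3LYP-D3(BJ)/def2-SVP, in electronic energy, the D3(BJ) dispersion term moves the barrier, counted from the reactant at its lowest located minimum, by 0.5 kcal/mol, which counts as about the same. For the change of basis set, in electronic energy in the gas phase, the change from B3LYP-D3(BJ)/def2-SVP to B3LYP-D3(BJ)/6-31G(d)//B3LYP-D3(BJ)/def2-SVP raises the barrier, counted from the reactant at its lowest located minimum, by 2.3 kcal/mol. For the change of functional on that basis set, in electronic energy in the gas phase, the change from B3LYP-D3(BJ)/def2-SVP to M06-2X/6-31G(d)//B3LYP-D3(BJ)/def2-SVP raises the barrier, counted from the reactant at its lowest located minimum, by 10.2 kcal/mol. Next in line, in electronic energy in the gas phase, the change from B3LYP-D3(BJ)/def2-SVP to PBE0-D3(BJ)/def2-TZVP//B3LYP-D3(BJ)/def2-SVP raises the barrier, counted from the reactant at its lowest located minimum, by 11.1 kcal/mol. And for the final single point, in electronic energy in the gas phase, the change from B3LYP-D3(BJ)/def2-SVP to ωB97X-D/def2-TZVP//B3LYP-D3(BJ)/def2-SVP raises the barrier, counted from the reactant at its lowest located minimum, by 12.7 kcal/mol.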